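`C[C@@H]1O[C@H](C)[O:9][CH2:8]1`

Three bonds carry this step: C8-H8a breaks, C8-H8b breaks, and H8a-H8b forms. The reactant `C[C@@H]1[O:9][CH2:8][C@H](C)O1` is a five-membered ring with two ring oxygens and two methyl groups, and C8 is its only methylene carbon, bonded to O9. With labels on the reacting atoms the reactant is `C[C@@H]1O[C@H](C)[O:9][CH2:8]1`. Both hydrogens leave from the same carbon, so the step is a loss of dihydrogen from one centre, written in full as `C[C@@H]1O[C@H](C)[O:9][CH2:8]1>>C[C@@H]1O[C@H](C)[O+:9]=[C-:8]1.[H][H]`. What remains is `C[C@H]1[C-:8]=[O+:9][C@@H](C)O1`, in which C8 is drawn with a negative formal charge and O9 with a positive one. Between these two atoms the drawing now shows a double bond, so C8-O9 rises to a double bond. The other product is `[H][H]`.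

At the saddle point C8, H8a and H8b form a three-membered ring of reacting atoms. O9 stands outside that ring, and the changing bond C8-O9 lies outside it as well. The saddle point and the minima on both sides of it were optimised at B3LYP-D3(BJ)/def2-SVP in the gas phase; every other level discussed below is a single point on those structures.

Two questions are open for a case of this kind. How high is the barrier for taking two hydrogens from one carbon? By how much does the number differ among the levels applied to this one saddle point? As to convention, energies are given in electronic energy at B3LYP-D3(BJ)/def2-SVP in the gas phase, unless something else is named, and a barrier is counted from the minimum at the reactant end of the path.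

For the geometry's own level the calculation gives a barrier in electronic energy above the minimum at the reactant end of the path at B3LYP-D3(BJ)/def2-SVP in the gas phase that comes to 83.8 kcal/mol. The same level taken with its dispersion term removed yields a barrier in electronic energy above the minimum at the reactant end of the path at B3LYP/def2-SVP//B3LYP-D3(BJ)/def2-SVP in the gas phase that comes to 84.9 kcal/mol. The next level in the series leads to a barrier in electronic energy above the minimum at the reactant end of the path at M06-2X/def2-TZVP//B3LYP-D3(BJ)/def2-SVP in the gas phase that comes to 90.3 kcal/mol. The fourth level returns a barrier in electronic energy above the minimum at the reactant end of the path at ωB97M-V/def2-TZVP//B3LYP-D3(BJ)/def2-SVP in the gas phase that comes to 87.6 kcal/mol.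

The reaction energies are taken in the same order of levels. The geometry's own level has a reaction energy in electronic energy between the minima at the two ends of the path at B3LYP-D3(BJ)/def2-SVP in the gas phase that comes to 71.0 kcal/mol. Next stands a reaction energy in electronic energy between the minima at the two ends of the path at B3LYP/def2-SVP//B3LYP-D3(BJ)/def2-SVP in the gas phase that comes to 70.3 kcal/mol. The third entry is a reaction energy in electronic energy between the minima at the two ends of the path at M06-2X/def2-TZVP//B3LYP-D3(BJ)/def2-SVP in the gas phase that comes to 71.3 kcal/mol. The fourth is a reaction energy in electronic energy between the minima at the two ends of the path at ωB97M-V/def2-TZVP//B3LYP-D3(BJ)/def2-SVP in the gas phase that comes to 69.3 kcal/mol.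

There remain the shifts of the barrier against the geometry's own level. On the dispersion term, at B3LYP-D3(BJ)/def2-SVP, in electronic energy, the D3(BJ) dispersion term lowers the barrier, counted from the minimum at the reactant end of the path, by 1.1 kcal/mol. For the third level, in electronic energy in the gas phase, the change from B3LYP-D3(BJ)/def2-SVP to M06-2X/def2-TZVP//B3LYP-D3(BJ)/def2-SVP raises the barrier, counted from the minimum at the reactant end of the path, by 6.4 kcal/mol. For the fourth, in electronic energy in the gas phase, the change from B3LYP-D3(BJ)/def2-SVP to ωB97M-V/def2-TZVP//B3LYP-D3(BJ)/def2-SVP raises the barrier, counted from the minimum at the reactant end of the path, by 3.8 kcal/mol.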